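`C[Si:7](C)(C)[C:6](c1cccc(C(F)(F)F)c1)=[O:1]`

The bonds to be made and broken, Si7-O1 and Si7-C6, stand in this reaction: `C[Si:7](C)(C)[C:6](c1cccc(C(F)(F)F)c1)=[O:1]>>C[Si:7](C)(C)[O:1][C:6]c1cccc(C(F)(F)F)c1`. The step drawn here, read from left to right, is a 1,2-shift of silicon from carbon to oxygen in an acylsilane.

The reactant is a neutral molecule with no formal charge drawn on any atom. Its carbonyl carbon, C6, has three neighbours: the silicon atom Si7, the oxygen atom O1, held by a double bond, and one carbon of a benzene ring. O1 has no neighbour beyond C6. Si7 carries three methyl groups beside C6, four single bonds in all, and these three methyl groups make up a trimethylsilyl group with Si7 at its centre. The ring has six carbon atoms, and a trifluoromethyl group stands on it, meta to the ring carbon that bears C6.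

Between the two structures one bond forms and one breaks. Si7-C6 breaks and Si7-O1 forms, and the whole trimethylsilyl group changes its point of attachment within the molecule. C6 and O1 stay bonded on both sides of the arrow, and C6-O1 drops to a single bond. The bond from C6 to the ring, the three methyl groups on Si7, the ring itself and the trifluoromethyl group are drawn alike on both sides.

New in the product is the Si7-O1 bond: O1 now bridges Si7 and C6, and C6 bears two neighbours, O1 and the ring, with no hydrogen on it, which makes it a carbene carbon.

Counted from the reactant at its lowest located minimum: electronic energies, gas phase, geometries from B3LYP-D3(BJ)/def2-SVP throughout. Between B3LYP-D3(BJ)/def2-SVP and B3LYP-D3(BJ)/def2-TZVP this step's barrier moves by -3.4 kcal/mol: from 36.2 kcal/mol to 32.8 kcal/mol. In its class, 43 steps computed alike, the same change comes to -3.6 kcal/mol in the median and to between -3.9 kcal/mol and -3.2 kcal/mol in eight of ten: this step lies inside that span. What to allow for on a next step of this class computed alike: 0.4 kcal/mol around the barrier at B3LYP-D3(BJ)/def2-SVP with the class's median added, as in eight of ten or more of these steps. For this step too the sum came within the allowance: 32.6 kcal/mol, 0.2 kcal/mol from its barrier at B3LYP-D3(BJ)/def2-TZVP; without the median added the miss is 3.4 kcal/mol; this step is itself among the 43 steps counted.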